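`CC[C@@:4]1(C2CCCC2)[CH2:9][C:7](=O)[O:6]1>>CC[C:4](C1CCCC1)=[CH2:9].O=[C:7]=[O:6]`

`CC[C@@:4]1(C2OCCO2)[CH2:9][C:7](=O)[O:6]1>>CC[C:4](C1OCCO1)=[CH2:9].O=[C:7]=[O:6]`

The two reactions shown share their class: either one, taken from left to right as drawn, is a loss of carbon dioxide from a beta-lactone ([2+2] cycloreversion to an alkene).

The cyclopentyl member and the 1,3-dioxolan-2-yl member share a four-membered lactone ring on the left-hand side and carbon dioxide on the right-hand side. The ring consists of C4, C9, C7 and O6, with C7 the carbonyl carbon and C9 a methylene carbon. Each left-hand side is this lactone alone; each right-hand side is two molecules, an alkene and carbon dioxide. C9-C7 breaks and C4-O6 breaks. C9-C4 rises to a double bond, the alkene bond of the product, and O6-C7 rises to a double bond, one of the two in carbon dioxide. The one group that is changed stands on C4: a cyclopentyl ring in the cyclopentyl member, and in the 1,3-dioxolan-2-yl member a five-membered ring with two oxygen atoms, bonded to C4 through the carbon between them. On both sides it sits directly on an atom whose bonds change: on the left-hand side C4 is the ring carbon bonded to O6, and on the right-hand side C4 is the alkene carbon double-bonded to C9.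

One definition serves both members: right-hand side less left-hand side, taken between the separate, relaxed molecules of the two sides; the structures of reactants and products were optimised once, at B3LYP-D3(BJ)/def2-SVP, and their harmonic frequencies come from that level too; lower means more negative or less positive, and a lower member is named only where the two differ by more than 1.0 kcal/mol; the four reaction energies are computed at B3LYP-D3(BJ)/def2-SVP for the gas phase; in the free energies the temperature is 298.15 K and each molecule is an ideal gas at 1 atm; where one molecule becomes two, vibration is traded for the free motion of a further molecule, and the entropy so gained puts the reaction energy in free energy below the electronic one. Taken in electronic energy, the reaction energy is -4.5 kcal/mol in the cyclopentyl member's case and -3.4 kcal/mol in the 1,3-dioxolan-2-yl member's; the two differ by 1.1 kcal/mol, with the cyclopentyl member the lower. In free energy, -18.6 kcal/mol is computed as the reaction energy of the cyclopentyl member, -17.6 kcal/mol as that of the 1,3-dioxolan-2-yl member; the two differ by 1.0 kcal/mol: too close to call. Run the 1,3-dioxolan-2-yl member's reaction forwards and the cyclopentyl member's backwards, on paper: the energy of that exchange is the 1,3-dioxolan-2-yl member's reaction energy less the cyclopentyl member's. The shifts from electronic energy to free energy are -14.1 kcal/mol (the cyclopentyl member) and -14.2 kcal/mol (the 1,3-dioxolan-2-yl member); that takes the difference from +1.1 kcal/mol to +1.0 kcal/mol: a change of 0.1 kcal/mol. Within the class (196 counted pairs from 106 reactions), one reaction energy shifts by 13.7 kcal/mol and a pair's difference by 0.4 kcal/mol (median sizes); in eight pairs out of ten the difference changes by 0.7 kcal/mol at most; ranking is possible in electronic energy for 140 pairs: in free energy the ranking comes out the same in 133, opposite in none, too close to call in 7; this pair was itself counted. Looking ahead to the next pair of this class, no correction is applied: the difference in electronic energy is taken over in free energy, and eight times out of ten that misses by 0.7 kcal/mol or less; the lower member stays the lower in 133 of 140 pairs that can be ranked; one reaction energy alone shifts by 13.7 kcal/mol in the median, at least double the 0.4 kcal/mol of a difference; the 0.7 kcal/mol reflects how the differences scatter, not how accurate the harmonic treatment is. This pair's own difference changes by 0.1 kcal/mol between the two settings, within the rule's 0.7 kcal/mol; the ranking that can be given in electronic energy, with the cyclopentyl member lower, is too close to call in free energy.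

How often such an estimate holds was counted on some computed cases of the class; for further cases it may hold less often.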